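`CO[C:8]1=[CH:6][C:9](=O)[C@H:7]1Cl`

Start with what hangs on the ring. The reactant is a four-membered carbon ring carrying a methoxy group, a chlorine and a ketone. The methoxy group sits on C8, one end of the ring double bond, and the other end, C6, carries a hydrogen. Next to C8 stands C7, a stereocentre with a chlorine and a hydrogen on it. Next to C6 stands C9, the carbonyl carbon, and C9 is bonded to C7, which completes the ring. So the chlorine-bearing carbon has the methoxy carbon on one side and the carbonyl carbon on the other.

The reaction as drawn is `CO[C:8]1=[CH:6][C:9](=O)[C@H:7]1Cl>>CO/[C:8]([CH:6]=[C:9]=O)=[CH:7]\Cl`.

Reading across the arrow, the ring is gone and an open chain stands in its place. The bookkeeping starts from the one bond that is lost. C9-C7 breaks, and it is the one ring bond that shares no atom with the double bond between C8 and C6. C9 keeps its oxygen and now has C6 as its sole carbon partner, so C9-C6 rises to a double bond. That makes C9 the central carbon of a ketene, with a double bond on each side. C6 has room for one double bond, so C6-C8 drops to a single bond. C8 and C7 each have a valence to spare, so C8-C7 rises to a double bond. C7 is a stereocentre in the reactant and a double-bond carbon in the product, still carrying its chlorine and its hydrogen. The drawn product places the chlorine on the same side of that double bond as the methoxy group. What a chemist wants to know next is what this ring opening costs.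

Energies are electronic, at B3LYP-D3(BJ)/def2-SVP; the barrier is counted from the minimum at the reactant end of the path; each number in a solvent rests on single points at the gas-phase geometries and is set against the gas phase; 0.5 kcal/mol or less counts as about the same.

The calculation gives this ring opening a barrier of 22.1 kcal/mol in the gas phase.

For acetonitrile, the conductor-like model raises the barrier by 2.0 kcal/mol; SMD raises it by 2.6 kcal/mol.

For toluene, the conductor-like model raises the barrier by 1.1 kcal/mol; SMD raises it by 1.8 kcal/mol.

Of the two solvents in the conductor-like model, acetonitrile gives the higher barrier, by 0.9 kcal/mol.

Through the step the methoxy group stays on C8 and the chlorine stays on C7.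

Charges are IAO charges.

The labelled atoms are C6, C7, C8 and C9, the carbons of the ring in the drawn reactant: C9-C7 breaks, C9-C6 rises to a double bond, C8-C7 rises to a double bond, and C6-C8 drops to a single bond.

At the transition state the labelled atoms bear 0.22 e more charge, signs aside, than at the reactant end of the path.

Of every 100 steps computed alike whose labelled atoms bear over 0.10 e more charge, signs aside, at the transition state, acetonitrile in the conductor-like model lowers the barrier in 64, leaves it about the same in 20 and raises it in 16: this step is one of the 16 with the higher barrier; in SMD acetonitrile raises this step's barrier.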